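Which groups sit on the reacting atoms of `c1csc(/[CH:6]=[CH:4]/[CH:1]=[CH2:7])c1.CCOC(=O)[C:2]#[CH:8]>>CCOC(=O)[C:2]1=[CH:8][CH2:7][CH:1]=[CH:4][C@H:6]1c1cccs1`? A thiophene ring hangs on C6, one end of the chain C6, C4, C1, C7, and the other end, C7, is a bare methylene end. In the partner, the ester group sits on C2 of the triple bond, and C8 carries a hydrogen.

Which bonds have to change? C7-C8 forms and C6-C2 forms. C7-C1 drops to a single bond, C4-C6 drops to a single bond, C2-C8 drops from a triple to a double bond, and C1-C4 rises to a double bond. At the transition state the reacting atoms form a ring of six atoms.

As drawn, from left to right, this step is a Diels-Alder reaction with an alkyne as the dienophile.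

Turning an acyl group about its bond to the alkyne carbon can give more than one saddle point, and only one of them is given here, so its barrier is not shown to be the lowest; in a check of twelve reactions of ester and ketone alkynes (b3lyp-d3bj with def2-svp, three starts each, one group turned) two or three were found, the next about as high as the lowest on ten.

What might one guess from the structures alone? The forecaster reasoned that an alkyne should react somewhat less readily than an alkene because its linear geometry must bend. It thought that the thienyl group would cost some conjugation as the diene is consumed. The forecaster expected the activation by the ester group to more than compensate for that. For the overall change, the forecaster expected a strongly favourable reaction energy because two pi bonds would become two sigma bonds. It reasoned that the product would keep a conjugated enoate and a second ring alkene.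

How high is the climb in the calculation? The setting, unless another is named: electronic energy, ωB97M-V/def2-TZVP//B3LYP-D3(BJ)/def2-SVP, the gas phase, with a barrier measured from the separated molecules.

The computed saddle point stands at a 14.9 kcal/mol barrier in electronic energy above the separated molecules at ωB97M-V/def2-TZVP//B3LYP-D3(BJ)/def2-SVP in the gas phase. The blind forecast of 19.0 kcal/mol for the barrier in electronic energy above the separated molecules at ωB97M-V/def2-TZVP//B3LYP-D3(BJ)/def2-SVP in the gas phase proved 4.1 kcal/mol too high.

What does the kind of energy do to this figure? Zero-point energy gives a 16.1 kcal/mol barrier in electronic energy with zero-point energy above the separated molecules at ωB97M-V/def2-TZVP//B3LYP-D3(BJ)/def2-SVP in the gas phase. Enthalpy comes to a 15.5 kcal/mol barrier in enthalpy above the separated molecules at ωB97M-V/def2-TZVP//B3LYP-D3(BJ)/def2-SVP in the gas phase. Going from electronic energy to enthalpy at B3LYP-D3(BJ)/def2-SVP in the gas phase moves the barrier, counted from the separated molecules, by 0.6 kcal/mol: the two values count as about the same.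

The quantity of activation that enters the rate of a step is the gap between the saddle point and its starting state at a given temperature and pressure, with all thermal terms counted.

The harmonic treatment yields a 29.9 kcal/mol barrier in free energy (harmonic, 1 atm) above the separated molecules at ωB97M-V/def2-TZVP//B3LYP-D3(BJ)/def2-SVP in the gas phase. Going from electronic energy to free energy (harmonic, 1 atm) at B3LYP-D3(BJ)/def2-SVP in the gas phase raises the barrier, counted from the separated molecules, by 15.0 kcal/mol. With the low modes treated after Grimme, the figure is a 30.7 kcal/mol barrier in free energy (low modes after Grimme, 1 atm) above the separated molecules at ωB97M-V/def2-TZVP//B3LYP-D3(BJ)/def2-SVP in the gas phase. The other standard state carries a 28.0 kcal/mol barrier in free energy (harmonic, 1 M) above the separated molecules at ωB97M-V/def2-TZVP//B3LYP-D3(BJ)/def2-SVP in the gas phase and a 28.8 kcal/mol barrier in free energy (low modes after Grimme, 1 M) above the separated molecules at ωB97M-V/def2-TZVP//B3LYP-D3(BJ)/def2-SVP in the gas phase.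

From where does the count start? The two partners can also meet in a complex, and that minimum is a second zero. Counted from it, the calculation has an 18.4 kcal/mol barrier in electronic energy above the complex of the two partners at ωB97M-V/def2-TZVP//B3LYP-D3(BJ)/def2-SVP in the gas phase. Enthalpy from the same zero comes to a 17.6 kcal/mol barrier in enthalpy above the complex of the two partners at ωB97M-V/def2-TZVP//B3LYP-D3(BJ)/def2-SVP in the gas phase. The harmonic free energy stands at a 21.7 kcal/mol barrier in free energy (harmonic, 1 atm) above the complex of the two partners at ωB97M-V/def2-TZVP//B3LYP-D3(BJ)/def2-SVP in the gas phase, and the Grimme treatment stands at a 20.7 kcal/mol barrier in free energy (low modes after Grimme, 1 atm) above the complex of the two partners at ωB97M-V/def2-TZVP//B3LYP-D3(BJ)/def2-SVP in the gas phase.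

How far apart do the two zeros lie?

Counted from the complex of the two partners the barrier in electronic energy at B3LYP-D3(BJ)/def2-SVP in the gas phase is 5.7 kcal/mol higher than counted from the separated molecules. Keep basis-set superposition in mind: with a double-zeta basis, partners that sit close use each other's basis functions, so the complex and the saddle point both come out a few kcal/mol too low relative to the separated molecules.

Where does the step lead? The path ends with a -63.0 kcal/mol reaction energy in electronic energy between the minima at the two ends of the path at ωB97M-V/def2-TZVP//B3LYP-D3(BJ)/def2-SVP in the gas phase. The geometry method alone has a -61.1 kcal/mol reaction energy in electronic energy between the minima at the two ends of the path at B3LYP-D3(BJ)/def2-SVP in the gas phase. The relaxed molecules show a -66.9 kcal/mol reaction energy in electronic energy between the separate, relaxed molecules of the two sides at ωB97M-V/def2-TZVP//B3LYP-D3(BJ)/def2-SVP in the gas phase. The blind forecast of -42.0 kcal/mol for the reaction energy in electronic energy between the separate, relaxed molecules of the two sides at ωB97M-V/def2-TZVP//B3LYP-D3(BJ)/def2-SVP in the gas phase proved 24.9 kcal/mol too high.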